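The question asks which bonds change in `c1ccc([C@H:5]([F:6])[CH2:9][SiH3:3])nc1>>[F:6][SiH3:3].c1ccc([CH:5]=[CH2:9])nc1`, what barrier the calculation gives for this step, and what its class says of a next step. Si3-F6 has to be made, and Si3-C9 and C5-F6 have to be broken. As drawn, from left to right, this step is a four-centre beta-elimination of a 2-substituted ethylsilane. The reactant is a pyridine with a two-carbon chain on the ring carbon next to the ring nitrogen. C5 is the chain carbon joined to that ring carbon; it is a stereocentre as drawn and bears F6, one hydrogen and C9. C9 is a methylene carbon that links C5 to Si3, and Si3 carries three hydrogens besides C9. F6 and Si3 stand on neighbouring carbons, C5 and C9. The step gives two products. Fluorosilane holds the new Si3-F6 bond, and Si3 there bears F6 and its three hydrogens. In the vinylpyridine, C9-C5 rises to a double bond, C9 is a terminal methylene, and C5 bears one hydrogen and the ring. Both barriers are electronic energies in the gas phase, counted from the reactant at its lowest located minimum, on geometries from B3LYP-D3(BJ)/def2-SVP. From B3LYP/def2-SVP to B3LYP-D3(BJ)/def2-SVP this step's barrier goes from 34.4 kcal/mol to 34.8 kcal/mol: by +0.4 kcal/mol. The class's own record, 114 steps computed alike: a median move of -0.3 kcal/mol, eight of ten from -1.7 kcal/mol to +0.2 kcal/mol: this step lies over the upper end of that span. In the median the class hardly moves, by -0.3 kcal/mol: what matters is the allowance; for a next step of this class computed alike, add the class's median to its barrier at B3LYP/def2-SVP and allow 1.4 kcal/mol either way for the barrier at B3LYP-D3(BJ)/def2-SVP: eight of ten or more of the counted steps lay inside. If nothing is added, this step's barrier at B3LYP/def2-SVP is 0.4 kcal/mol off the one at B3LYP-D3(BJ)/def2-SVP; with the median added the sum reads 34.1 kcal/mol and misses by 0.7 kcal/mol: within the allowance; for this one step adding the median widens the miss; that allowance is the span's longer side from the median: a step can lie beyond the end nearer the median and within the allowance. This step is itself among the 114 steps counted.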